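What happens to the barrier, and to the two new bonds, when the vinyl group on an azide nitrogen is swapped for an ethyl group? Start with the vinyl member, labels on the reacting atoms: `C=C[N:9]=[N+:4]=[N-:1].c1coc([C:3]#[CH:8])c1>>C=C[n:9]1[n:4][n:1][c:3](-c2ccco2)[cH:8]1`. The ethyl member uses the azide `CCN=[N+]=[N-]` and the same alkyne, `C#Cc1ccco1`.

Where does the change sit? The group hangs directly on N9, and N9 is an atom that gains a bond. Look at the drawing: N9-C8 forms, N1-C3 forms at the other end of the azide, and a five-membered ring closes. So you have two open questions. Does the barrier respond to the swap at all? And do the bonds at N9 and N1 respond in the same way?

Take the barrier. The level is ωB97M-V/def2-TZVP//B3LYP-D3(BJ)/def2-SVP in the gas phase, the energies are given in electronic energy and a barrier is counted from the separated molecules, unless something else is named. In the calculation, going from the vinyl member to the ethyl member lowers the barrier in electronic energy above the separated molecules at ωB97M-V/def2-TZVP//B3LYP-D3(BJ)/def2-SVP in the gas phase by 1.1 kcal/mol, from 19.3 kcal/mol to 18.2 kcal/mol.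

Now look at the two transition states. Charges are IAO charges and bond orders are Wiberg bond orders in the IAO basis, at B3LYP-D3(BJ)/def2-SVP. The group stands on N9, so begin there: how long is N9-C8? N9-C8 at the transition state of the vinyl member, 2.18 Å, is longer than that bond at the transition state of the ethyl member, 2.14 Å. And at the other end of the azide? N1-C3 at the transition state of the ethyl member, 2.28 Å, is longer than that bond at the transition state of the vinyl member, 2.23 Å.

How do the two distances stand within each member? N9-C8 at the transition state of the vinyl member, 2.18 Å, is shorter than N1-C3, 2.23 Å, and N9-C8 at the transition state of the ethyl member, 2.14 Å, is shorter than N1-C3, 2.28 Å. How far has each bond come? N9-C8 and N1-C3 are about equally far along at the transition state of the vinyl member, and at the transition state of the ethyl member, N9-C8 and N1-C3 are about equally far along. And where on the path are you? Here, the transition state is early in both members.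

What about charge on the two nitrogens taking up the new bonds? The charge on N9 at the transition state of the ethyl member, -0.19 e, is more negative than that at the transition state of the vinyl member, -0.16 e, and the charge on N1 at the transition state of the ethyl member, -0.17 e, is more negative than that at the transition state of the vinyl member, -0.14 e. Turn to the alkyne carbons: the two members are about the same in the charge on C8 and the charge on C3, all at the transition state.

Where does the step end? The ring products are `C=Cn1cc(-c2ccco2)nn1` and `CCn1cc(-c2ccco2)nn1`, and the reaction energy in electronic energy between the separate, relaxed molecules of the two sides at ωB97M-V/def2-TZVP//B3LYP-D3(BJ)/def2-SVP in the gas phase for the vinyl member, -74.3 kcal/mol, is higher than that for the ethyl member, -77.4 kcal/mol.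

Finally, put one more pair of barriers beside the pair you began with: the barrier in electronic energy above the separated molecules at B3LYP-D3(BJ)/def2-SVP in the gas phase for the vinyl member, 13.3 kcal/mol, and that for the ethyl member, 12.8 kcal/mol, are about the same.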